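How high is the barrier when formylurea gives off dihydrogen, and what do I allow for on a next step of the same kind?

Start with the groups on the reacting atoms in the reaction as drawn: `NC(=O)[NH:9][CH:7]=O>>[H][H].NC(=O)[N:9]=[C:7]=O`. A class means here the same pattern of bonds that form, break or change their order, between the same elements; its members are steps of two public data sets, computed anew.

The reactant `NC(=O)[NH:9][CH:7]=O` is formylurea, a urea that carries a formyl group on one of its two nitrogens. That nitrogen is N9. As drawn, it bears the hydrogen H9, the carbonyl carbon of the urea and the formyl carbon C7. C7 in turn bears the hydrogen H7, a doubly bonded oxygen and N9. The two hydrogens therefore stand on neighbouring atoms, and N9 stands between two carbonyl carbons, the urea carbon and C7. The amino group sits at the other end of the urea, on the carbonyl carbon next to N9, and none of its bonds changes in this step.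

Now the changes. C7-H7 breaks and N9-H9 breaks, so two bonds break. H9-H7 forms, joining two atoms that share no bond in the reactant. N9-C7 rises to a double bond. The carbon-oxygen double bond on C7 stands on both sides of the reaction as drawn. At the saddle point the reacting atoms N9, C7, H9 and H7 form a ring of four atoms. One molecule gives two: dihydrogen, `[H][H]`, and the isocyanate `NC(=O)[N:9]=[C:7]=O`, whose new feature is a nitrogen-carbon-oxygen unit with two double bonds, with N9 and C7 now free of hydrogen.

Electronic energies in the gas phase, barriers from the minimum at the reactant end of the path; both levels on geometries from B3LYP-D3(BJ)/def2-SVP. At B3LYP/def2-SVP this step's barrier is 76.0 kcal/mol, at B3LYP-D3(BJ)/def2-SVP 75.8 kcal/mol: a move by -0.2 kcal/mol. For that change the class's median is -0.4 kcal/mol over 52 steps computed alike; eight of ten lie between -0.8 kcal/mol and -0.1 kcal/mol; this step lies inside that span. The class's median move, -0.4 kcal/mol, is small: what counts on a next step of this class computed alike is the allowance: the barrier at B3LYP/def2-SVP with the median added came within 0.4 kcal/mol of the barrier at B3LYP-D3(BJ)/def2-SVP in eight of ten or more of these steps. On this step itself 76.0 kcal/mol with the median added gives 75.6 kcal/mol, 0.2 kcal/mol from the 75.8 kcal/mol at B3LYP-D3(BJ)/def2-SVP: within that allowance; with nothing added the two barriers lie 0.2 kcal/mol apart; this step is itself among the 52 steps counted.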